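Study notes on one step, to redo in my head later: `C[C:9](=O)[OH:5].C/[CH:3]=[N:7]/N>>C[C:9](=O)[N:7](N)[CH:3](C)[OH:5]`.

The forecaster thought of this as a concerted four-center exchange across the carbon-nitrogen double bond. Partner A is `C[C:9](=O)[OH:5]`, which bears O5 and C9, and partner B is `C/[CH:3]=[N:7]/N`, which bears C3 and N7.

Reading the drawing first. C9 carries a methyl group, a carbonyl oxygen and the hydroxyl oxygen O5. C3 carries a methyl group and a hydrogen and is double-bonded to N7, and N7 carries an amino group. In the product N7 is bonded to C9, to C3 and to that amino nitrogen, and C3 holds O5. So C9-N7 and O5-C3 are new bonds, C9-O5 breaks, and C3-N7 drops to a single bond. O5 keeps its hydrogen on both sides of the arrow. C9, O5, C3 and N7 are the four atoms of the ring at the transition state.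

The forecaster pictured an attack of N7 on C9, with O5 leaving C9 and attaching to C3. It reasoned that no proton would move and that the hydroxyl group would be shuttled as a whole. It argued that an exchange of this kind would suffer from poor overlap in the ring. It also expected a strong carbon-oxygen single bond at a carbonyl carbon to need stretching before N7 had bonded fully. The amino group should raise the nucleophilicity of N7 somewhat, and the methyl group on C3 should ease the positive charge expected there. The forecaster judged both effects to be small against the cost of the ring. It assumed that the product would gain no strong stabilisation and that the ring itself would govern the barrier. Bond making and bond breaking should be coupled and roughly balanced. The forecaster expected C9-O5 to be stretched but not severed, and it expected O5-C3 to be still long. The forecaster judged the transition state central.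

Now for the calculation. The level is B3LYP-D3(BJ)/def2-SVP in the gas phase and the energies are given in electronic energy, unless something else is named; a barrier is counted from the separated molecules. Start with the path: the path runs in one stage.

How high is the climb? The calculation has a barrier in electronic energy above the separated molecules at M06-2X/def2-TZVP//B3LYP-D3(BJ)/def2-SVP in the gas phase that comes to 51.0 kcal/mol. Beside it stands a barrier in electronic energy above the separated molecules at ωB97M-V/def2-TZVP//B3LYP-D3(BJ)/def2-SVP in the gas phase that comes to 47.9 kcal/mol. Then comes a barrier in electronic energy above the separated molecules at B3LYP-D3(BJ)/def2-SVP in the gas phase that comes to 46.2 kcal/mol. The blind forecast of 44.0 kcal/mol for the barrier in electronic energy above the separated molecules at B3LYP-D3(BJ)/def2-SVP in the gas phase lies 2.2 kcal/mol under the calculated value.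

Next, the ring itself. The transition state has a C9-N7 distance of 1.70 Å at the transition state, and the product end of the path has a C9-N7 distance of 1.39 Å at the product end of the path. For the bond that carries the oxygen onto C3, the product end of the path has an O5-C3 distance of 1.41 Å, and the transition state has an O5-C3 distance of 1.95 Å at the transition state. The forecast of 1.95 Å for O5-C3 is exactly the calculated value and counts as a hit. On the bond that breaks, the reactant end of the path has a C9-O5 distance of 1.35 Å at the reactant end of the path, and the transition state has a C9-O5 distance of 1.66 Å at the transition state. The forecast of 1.85 Å for C9-O5 is 0.19 Å longer than the calculated value.

Lengths alone leave the electrons out, so on to bond orders and charges. The bond orders are of Wiberg's kind, in the IAO basis and the charges are IAO charges. The two new bonds show C9-N7 with a bond order of 0.61 at the transition state and O5-C3 with a bond order of 0.37. The breaking bond and the drawn double bond show C9-O5 with a bond order of 0.59 and C3-N7 with a bond order of 1.36. Along the path C9-O5 and O5-C3 change together.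

On the frontier orbitals, the gap from the HOMO of partner A to the LUMO of partner B at B3LYP-D3(BJ)/def2-SVP, 8.0 eV, is larger than the gap from the HOMO of partner B to the LUMO of partner A at B3LYP-D3(BJ)/def2-SVP, 6.2 eV. As for the charge between the molecules, partner B has given up 0.24 e of charge at the transition state, and partner A has taken up 0.24 e of charge at the transition state.

How far have the bonds come? C9-N7 stands at 52% of its change in bond order at the transition state. O5-C3 stands at 39% of its change in bond order, and C9-O5 stands at 46% of its change in bond order. On average the three forming and breaking bonds stand at 46% of their change in bond order. The blind forecast that the transition state would be central holds: this is a central transition state.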